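On first seeing the two structures, the forecaster thought of an ene-type reaction in which a ring bond would do the work that a double bond normally does. The molecules are easy to describe: partner A is `C[CH:6]1N[C:5]1([CH3:4])C=O`, which bears H4, C4, C5 and C6, and partner B is `[CH2:2]=[O:1]`, which bears O1 and C2. Partner A is a three-membered ring made of C6, C5 and a nitrogen. C6 carries a methyl group, and C5 carries a formyl group and the methyl group C4 with its hydrogen H4. Going to the product `[CH2:4]=[C:5](C=O)N[CH:6](C)[CH2:2][OH:1]`, C6-C2 forms and O1-H4 forms, while C6-C5 breaks and C4-H4 breaks. The ring is thereby opened, C5-C4 rises to a double bond, C2-O1 drops to a single bond, and the former aldehyde oxygen ends up as a hydroxyl group.

The forecaster pictured all of this happening in one cyclic movement of H4, O1, C2, C6, C5 and C4. On the height of the barrier, the forecaster reasoned that four bonds would have to change at once. It reasoned that a hydrogen would have to be pulled off an unactivated methyl group, and that a carbon-carbon single bond should respond less readily than a double bond does. Against that, the forecaster argued that the formyl group on C5 could help C5 to carry developing negative charge as the ring bond stretches, and that partner B should be a very reactive reagent. The forecaster concluded that the barrier should lie below a plain homolysis but above an ordinary pericyclic addition. For the geometry, the forecaster assumed that carbon-carbon bond formation in ene-type transition states would be rather open, and it reasoned that C6 would still be tied to C5. The hydrogen was expected to sit roughly midway on its way to oxygen. With the ring bond partly broken and the new bonds partly made, the forecaster judged that the transition state would be central.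

Now to the optimised saddle point, beginning with the carbon-carbon contact between the two molecules. The reacting atoms form a ring of six atoms there, and the calculation places C6-C2 at 2.08 Å at the transition state, on the way to C6-C2 at 1.54 Å at the product end of the path. For this distance, the blind forecast of 2.20 Å for C6-C2 at the transition state was 0.12 Å too long, which counts as a hit. The hydrogen in flight comes next: the structure has O1-H4 at 1.38 Å, and on the side it is leaving C4-H4 at 1.24 Å. The forecast of 1.35 Å for O1-H4 was 0.03 Å too short, which counts as a hit. The ring bond that has to open is found as C6-C5 at 2.03 Å, against C6-C5 at 1.51 Å at the reactant end of the path. The motion across the saddle point has a single imaginary frequency of 1003i cm-1, and within it O1-H4 makes up 57% of the stretching of the four forming and breaking bonds in the imaginary mode, while C4-H4 makes up 38% of the stretching of the four forming and breaking bonds in the imaginary mode.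

How far has each bond come? A word on definitions: bond orders are Wiberg bond orders in the IAO basis and charges are IAO charges, at B3LYP-D3(BJ)/def2-SVP. By that measure C6-C2 stands at 50% of its change in bond order at the transition state and O1-H4 stands at 35% of its change in bond order. On the breaking side, C6-C5 stands at 64% of its change in bond order and C4-H4 stands at 39% of its change in bond order. On average the four forming and breaking bonds stand at 47% of their change in bond order, with a synchronicity of 0.86 at the transition state. Regarding the position of the saddle point along the path, the blind forecast that the transition state would be central holds: the transition state is central. Some charge also passes between the molecules: partner B has taken up 0.23 e of charge at the transition state.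

What remains is the energy. The convention is this: energies are given in electronic energy at M06-2X/def2-TZVP//B3LYP-D3(BJ)/def2-SVP in the gas phase, unless something else is named, and a barrier is counted from the separated molecules. Splitting the climb at the geometry level into its parts, the 53.3 kcal/mol of electronic energy to distort partner A, the 13.8 kcal/mol of electronic energy to distort partner B and the electronic interaction energy of -20.8 kcal/mol between them add up to the barrier of 46.3 kcal/mol in electronic energy above the separated molecules at B3LYP-D3(BJ)/def2-SVP in the gas phase. With the single-point energy on that same geometry, the step has a 56.9 kcal/mol barrier in electronic energy above the separated molecules at M06-2X/def2-TZVP//B3LYP-D3(BJ)/def2-SVP in the gas phase. Set against this figure, the blind forecast of 38.0 kcal/mol for the barrier in electronic energy above the separated molecules at M06-2X/def2-TZVP//B3LYP-D3(BJ)/def2-SVP in the gas phase was 18.9 kcal/mol too low.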